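As drawn, `[CH:1]#[N+:6][NH-:9]` is a chain of three heavy atoms. C1 carries one hydrogen and is triply bonded to N6, which bears the formal positive charge. N9, at the other end, carries one hydrogen and the formal negative charge. Its partner `C[C:5]#[C:2]c1ccccc1` is an alkyne with unlike ends: C5 bears a methyl group, and C2 is attached to a phenyl ring. The labelled reaction is `[CH:1]#[N+:6][NH-:9].C[C:5]#[C:2]c1ccccc1>>C[c:5]1[nH:9][n:6][cH:1][c:2]1-c1ccccc1`.

The product `C[c:5]1[nH:9][n:6][cH:1][c:2]1-c1ccccc1` shows which ends have met. C1-C2 forms, which puts the carbon terminus of the three-atom chain on the phenyl-bearing carbon. N9-C5 forms, which puts the nitrogen that carries hydrogen next to the methyl-bearing carbon. The product ring counts five members, with the methyl and phenyl groups on neighbouring carbons. At the saddle point the reacting atoms C1, N6, N9, C5 and C2 form a ring of five atoms.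

The saddle point and the minima on both sides were optimised at B3LYP-D3(BJ)/def2-SVP in the gas phase; every other level discussed below is a single point on those structures. Two questions are open. How high is the barrier at the geometry's own level, and by how much does that figure differ when another level evaluates the same stationary points? How much energy separates the two sides of the reaction? A convention is needed before any value is quoted: unless something else is named, an energy here is an electronic energy at B3LYP-D3(BJ)/def2-SVP in the gas phase, and a barrier is counted from the separated molecules.

For the approach of the two molecules, the calculation gives an 8.6 kcal/mol barrier in electronic energy above the separated molecules at B3LYP-D3(BJ)/def2-SVP in the gas phase. The ring closure is accompanied by a reaction energy in electronic energy between the separate, relaxed molecules of the two sides at B3LYP-D3(BJ)/def2-SVP in the gas phase that comes to -106.5 kcal/mol.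

The remaining levels are taken by name, in pairs where two names share their first part. For the first of the opening pair, set against B3LYP-D3(BJ)/def2-SVP, PBE0-D3(BJ)/def2-SVP//B3LYP-D3(BJ)/def2-SVP moves the barrier, counted from the separated molecules, by 0.5 kcal/mol, which counts as about the same, both in electronic energy in the gas phase. For its companion, set against B3LYP-D3(BJ)/def2-SVP, PBE0-D3(BJ)/def2-TZVP//B3LYP-D3(BJ)/def2-SVP raises the barrier, counted from the separated molecules, by 1.2 kcal/mol, both in electronic energy in the gas phase. The corresponding reaction energies are a reaction energy in electronic energy between the separate, relaxed molecules of the two sides at PBE0-D3(BJ)/def2-SVP//B3LYP-D3(BJ)/def2-SVP in the gas phase that comes to -117.3 kcal/mol and a reaction energy in electronic energy between the separate, relaxed molecules of the two sides at PBE0-D3(BJ)/def2-TZVP//B3LYP-D3(BJ)/def2-SVP in the gas phase that comes to -110.8 kcal/mol.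

Next comes the second pair. For the first of them, set against B3LYP-D3(BJ)/def2-SVP, ωB97X-D/def2-SVP//B3LYP-D3(BJ)/def2-SVP raises the barrier, counted from the separated molecules, by 2.7 kcal/mol, both in electronic energy in the gas phase. For the second, set against B3LYP-D3(BJ)/def2-SVP, ωB97X-D/6-311+G(d,p)//B3LYP-D3(BJ)/def2-SVP raises the barrier, counted from the separated molecules, by 3.0 kcal/mol, both in electronic energy in the gas phase. This pair yields a reaction energy in electronic energy between the separate, relaxed molecules of the two sides at ωB97X-D/def2-SVP//B3LYP-D3(BJ)/def2-SVP in the gas phase that comes to -115.6 kcal/mol and a reaction energy in electronic energy between the separate, relaxed molecules of the two sides at ωB97X-D/6-311+G(d,p)//B3LYP-D3(BJ)/def2-SVP in the gas phase that comes to -109.7 kcal/mol.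

One level remains, and here set against B3LYP-D3(BJ)/def2-SVP, M06-2X/6-311+G(d,p)//B3LYP-D3(BJ)/def2-SVP raises the barrier, counted from the separated molecules, by 2.1 kcal/mol, both in electronic energy in the gas phase. Its single points on the two sides give a reaction energy in electronic energy between the separate, relaxed molecules of the two sides at M06-2X/6-311+G(d,p)//B3LYP-D3(BJ)/def2-SVP in the gas phase that comes to -107.6 kcal/mol.

What this case shows is limited to six evaluations of one saddle point, and they can be set side by side: with the saddle point and the minima on both sides kept as optimised at B3LYP-D3(BJ)/def2-SVP, the barrier in electronic energy above the separated molecules in the gas phase comes to 8.6 kcal/mol at B3LYP-D3(BJ)/def2-SVP, 10.8 kcal/mol at M06-2X/6-311+G(d,p), 8.2 kcal/mol at PBE0-D3(BJ)/def2-SVP, 9.8 kcal/mol at PBE0-D3(BJ)/def2-TZVP, 11.6 kcal/mol at ωB97X-D/6-311+G(d,p) and 11.3 kcal/mol at ωB97X-D/def2-SVP.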